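`N#CC[C:7]1([F:3])[N:4]=[N:9]1>>N#CC[C:7][F:3].[N:4]#[N:9]`

`CN(C)C(=O)C[C:7]1([F:3])[N:4]=[N:9]1>>CN(C)C(=O)C[C:7][F:3].[N:4]#[N:9]`

One class holds both reactions shown: taken from left to right as drawn, either one is a loss of dinitrogen from a diazirine to a carbene.

Same in both: the left-hand side is a single molecule built on a three-membered ring of C7, N4 and N9, with N4 and N9 doubly bonded to each other and F3 on C7. The right-hand side is two separate molecules: the carbene, which holds C7 and F3, and dinitrogen, made of N4 and N9. The bonds C7-N4 and C7-N9 break, so the ring is gone and C7 keeps two neighbours, F3 and a methylene carbon. N4-N9, drawn double on the left-hand side, is a triple bond on the right-hand side, and that triple bond is what the right-hand side has and the left-hand side lacks. Now the changed group. The cyano member carries a cyano group; the dimethylcarbamoyl member carries a dimethylcarbamoyl group, a carbonyl carbon bearing oxygen and a dimethylamino nitrogen. In each member the group sits on that methylene carbon, on both sides of the reaction. It is attached to none of C7, N4 and N9: the methylene carbon stands between the group and C7.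

Structures are not part of the comparison: reactants and products are the gas-phase ones in both media; either member's reaction energy is a difference between the separate, relaxed molecules of the two sides: right-hand side less left-hand side; a difference of 1.0 kcal/mol or less is too close to call; above that, the lower reaction energy is the more negative or less positive one; only the medium changes; the reaction energies stay electronic and at B3LYP-D3(BJ)/def2-SVP.

In the gas phase the reaction energy of the cyano member is 12.1 kcal/mol and that of the dimethylcarbamoyl member 13.1 kcal/mol: too close to call, the difference being 1.0 kcal/mol.

Taken in a conductor-like polarizable continuum model of toluene, the reaction energy is 11.2 kcal/mol in the cyano member's case and 12.3 kcal/mol in the dimethylcarbamoyl member's; the difference comes to 1.1 kcal/mol, and the lower value belongs to the cyano member.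

The difference, the dimethylcarbamoyl member's reaction energy less the cyano member's, is what a formal exchange would cost or give: the dimethylcarbamoyl member's reaction forwards together with the cyano member's backwards.

From the gas phase to the conductor-like model of toluene, -0.9 kcal/mol is the shift of the cyano member's reaction energy and -0.8 kcal/mol that of the dimethylcarbamoyl member's; the difference reads +1.0 kcal/mol in the gas phase and +1.1 kcal/mol in the conductor-like model of toluene and so changes by 0.1 kcal/mol.

In this class, where 75 pairs of 57 reactions are counted, this change of medium shifts a reaction energy by 0.9 kcal/mol and the difference within a pair by 0.1 kcal/mol, median sizes; in eight pairs out of ten the difference changes by at most 0.3 kcal/mol; 55 pairs can be ranked in the gas phase, and in the conductor-like model of toluene the ranking is unchanged in 54, reversed in none and lost, as too close, in 1; this pair is one of the pairs counted for the class.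

For one more pair from the class, estimate the difference in the conductor-like model of toluene by the one in the gas phase; eight times out of ten the two lie within 0.3 kcal/mol; in 54 of the 55 ranked pairs the lower member stays the same; single reaction energies are shifted at least twice as much, 0.9 kcal/mol against 0.1 kcal/mol in the median; the counts compare one setting with the other and give no verdict on the continuum model.

Carried over unchanged, this pair's difference would be off by 0.1 kcal/mol, within the 0.3 kcal/mol allowed; and a ranking is possible in the conductor-like model of toluene (the cyano member lower) but not in the gas phase.

How often such an estimate holds was counted on some computed cases of the class; for further cases it may hold less often.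

With the geometries unchanged, a better level, ωB97M-V/def2-TZVP, gives gas-phase reaction energies of +5.9 kcal/mol for the cyano member and +6.9 kcal/mol for the dimethylcarbamoyl member.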